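Start with what holds on both sides of this step: every bond stays in place, the two ends are drawn alike, and the fluorine, the carboxylic acid, the acetamido group and the cyclopropyl group all keep their seats. `c1[c:6]([NH:7]C(C)=O)[c:8](cc(c1F)C(O)=O)[NH:4][C:3]([CH:2]1CC1)=[O:5]` Which part moves? Read outward from N4, which carries H4, joins ring atom C8 and joins carbonyl carbon C3, and you find the moving part, C3-N4. C3 also holds O5 and cyclopropyl carbon C2, while ring atom C6, bonded to C8, carries the acetamido nitrogen with H7 on it. The motion is a turn around the carbon-nitrogen bond in an N-aryl amide. What supplied the figures you will meet below? The source of both energies and geometries is OrbMol v2 (a neural network potential).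

A forecaster looked only at the drawing and the motion. The forecaster read H4 on the O5 side as the less favoured cis-type amide, with C8 across from O5 and beside the cyclopropyl group, and took that crowding to twist the ring out of the amide plane. The end was the usual arrangement, the step was judged to run downhill, and H7 was seen reaching O5 through a hydrogen-bonded ring that the start could not offer. The start kept partial compensation, the forecaster reasoned, as H4 could lean toward the acetyl oxygen, and the full benefit was not counted. The barrier was traced to breaking the overlap of the N4 lone pair with the carbonyl, a cost that the aryl group and cyclopropyl donation were thought to trim, and the climb from the start was placed below the climb from the stable side. At the transition state, N4 was pictured going pyramidal while C3-N4 lost its partial double bond and stretched.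

What did the calculation find? Gas-phase electronic energy is meant, counted from the starting form. The path climbs to a saddle point 15.2 kcal/mol above the start. A single starting conformer stands behind the barrier. The second minimum sits 1.9 kcal/mol below the first; from there you face a barrier of 17.1 kcal/mol for the way back.

Which atoms trade places across the axis? At the outset H4 stands on the side of O5, and at the finish C8 does. The torsion O5-C3-N4-H4 runs from about -10° through 60° at the top to about 175°, and the dihedral angle O5-C3-N4-C8 goes from about -175° through -59° at the top to about 10°. At the top both groups on N4 lean toward O5, one on each face of the carbonyl plane. Now watch the bond itself and its nitrogen. C3-N4 moves from 1.38 Å through 1.47 Å at the top to 1.36 Å, and at the outset the angle sum at N4 is 358°, at the top about 325°, at the finish 358°. At the top C3-O5 is 1.20 Å; it is 1.22 Å at the outset and 1.23 Å at the finish, while C3-C2 stands at 1.48 Å at the top, against 1.49 Å at the outset and 1.49 Å at the finish.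

What do the neighbours do? The group joined through C8-N4 turns as well: at the top the tilt about C8-N4, counted from flat, comes to about 85°; it is about 80° at the outset and about 55° at the finish. The contact H7···O5 runs from 3.4 Å through 3.9 Å at the top to 1.8 Å. What reference stands behind these figures? The potential was fitted to ωB97M-V with def2-TZVPD. Does the bond have a second route? Only one of the two paths over the top was computed.

How did the forecast fare? The guess for the barrier, 14.5 kcal/mol, proved 0.7 kcal/mol too low. The guess for end minus start, -4.0 kcal/mol, came out 2.1 kcal/mol too low. On the axis at the saddle point the forecaster said 1.44 Å, which is 0.03 Å too short.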